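`C/[N:1]=[CH:2]/[O:4][CH:3]=O>>C[N:1]([CH:2]=[O:4])[CH:3]=O`

`C/[N:1]=[CH:2]/[O:4][C:3](=O)c1cccc(F)c1>>C[N:1]([CH:2]=[O:4])[C:3](=O)c1cccc(F)c1`

Taken from left to right as drawn, each of the two reactions is a Mumm rearrangement.

The hydrogen member and the 3-fluorophenyl member share the same chain of four reacting atoms, N1, C2, O4 and C3, with a methyl group on N1 and a hydrogen on C2. On the left-hand side of each, N1 is double-bonded to C2, C2 is single-bonded to O4, and O4 is single-bonded to C3, which bears its carbonyl oxygen. On the right-hand side of each, one nitrogen carries three carbon groups: the methyl group, C2 as a formyl carbon double-bonded to O4, and the acyl carbon C3. The right-hand side has the N1-C3 bond, which the left-hand side lacks, and the O4-C3 bond is gone. C2-O4 rises to a double bond, and C2-N1 drops to a single bond. The one group that is changed sits on C3: the hydrogen member has a hydrogen there, and the 3-fluorophenyl member has a 3-fluorophenyl ring, joined through a ring carbon. C3 is an atom whose bonds change, and the group stands directly on it on both sides: on the left-hand side C3 is bonded to O4, on the right-hand side to N1. The fluorine of the 3-fluorophenyl member is further off, on the ring, meta to the ring carbon attached to C3.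

The level B3LYP-D3(BJ)/def2-SVP and the gas phase are common to the four reaction energies; a difference of 1.0 kcal/mol or less is too close to call; above that, the lower reaction energy is the more negative or less positive one; for both members the reaction energy is taken between the reactant and the product, each at its lowest located minimum, right-hand side less left-hand side; reactants and products keep the structures optimised at B3LYP-D3(BJ)/def2-SVP, where their harmonic frequencies are computed as well; each free energy is that of ideal gases at 1 atm and 298.15 K.

The hydrogen member's reaction energy in electronic energy amounts to -23.0 kcal/mol, the 3-fluorophenyl member's to -19.4 kcal/mol: the hydrogen member is lower in reaction energy by 3.6 kcal/mol.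

For the reaction energy in free energy the calculation returns -22.0 kcal/mol for the hydrogen member and -17.8 kcal/mol for the 3-fluorophenyl member, so that the hydrogen member lies 4.2 kcal/mol lower.

Run the 3-fluorophenyl member's reaction forwards and the hydrogen member's backwards, on paper: the energy of that exchange is the 3-fluorophenyl member's reaction energy less the hydrogen member's.

The step from electronic energy to free energy changes the reaction energy of the hydrogen member by +1.0 kcal/mol and that of the 3-fluorophenyl member by +1.6 kcal/mol; with its sign, the difference is +3.6 kcal/mol before and +4.2 kcal/mol after the change, 0.6 kcal/mol apart.

For 141 counted pairs from 117 reactions of the class, one reaction energy shifts by 1.6 kcal/mol and a pair's difference by 0.6 kcal/mol (median sizes); in eight pairs out of ten the difference changes by 1.0 kcal/mol at most; ranking is possible in electronic energy for 100 pairs: in free energy the ranking comes out the same in 95, opposite in none, too close to call in 5; this pair is one of the pairs counted for the class.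

If a pair is a new one of this class, the difference in electronic energy serves as the estimate in free energy, to within 1.0 kcal/mol eight times out of ten; of the 100 ranked pairs the ranking survives in 95; single reaction energies are shifted at least twice as much, 1.6 kcal/mol against 0.6 kcal/mol in the median; the 1.0 kcal/mol reflects how the differences scatter, not how accurate the harmonic treatment is.

Carried over unchanged, this pair's difference would be off by 0.6 kcal/mol, within the 1.0 kcal/mol allowed; and the hydrogen member keeps the lower reaction energy from electronic energy to free energy.

How often such an estimate holds was counted on some computed cases of the class; for further cases it may hold less often.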